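`O=[N+]([O-])[c:2]1nc[cH:4][n:9][n:3]1.COc1cccc([C:5]#[CH:6])c1`

C2-C5 and C4-C6 have to be made, C2-N3 and N9-C4 have to be broken: where do you find these atoms? Look at the reaction: `O=[N+]([O-])[c:2]1nc[cH:4][n:9][n:3]1.COc1cccc([C:5]#[CH:6])c1>>COc1cccc(-[c:5]2[c:2]([N+](=O)[O-])nc[cH:4][cH:6]2)c1.[N:9]#[N:3]`. The step drawn here, read from left to right, is a Diels-Alder reaction of a triazine or pyridazine with an alkyne in which dinitrogen leaves in the same kinetic step. From the saddle point the path followed at this level leads down to the aromatic ring and dinitrogen and passes the bicyclic adduct's geometry without stopping at a minimum. Take the first molecule, `O=[N+]([O-])[c:2]1nc[cH:4][n:9][n:3]1`, a six-membered ring of three carbons and three nitrogens. What sits at C2? You find a nitro group there, and C2 has two ring nitrogens as neighbours, N3 and an unlabelled one. What sits at C4? It carries one hydrogen, and its ring neighbours are N9 and an unlabelled carbon. N3 and N9 are bonded to each other, and this pair links C2 to C4 along one side of the ring. Now the second molecule, `[CH:6]#[C:5]c1cccc(OC)c1`, a terminal alkyne with C5-C6 as its triple bond. C5 bears a benzene ring with a methoxy group meta to the alkyne, and C6 bears one hydrogen. Which end bonds to which? C5 bonds to C2, and C6 bonds to C4. What is new in `COc1cccc(-[c:5]2[cH:6][cH:4]cn[c:2]2[N+](=O)[O-])c1` is a six-membered pyridine ring that holds C5-C6 as a ring bond: C2 bears the nitro group, C5 the methoxy-substituted benzene ring, and C4 and C6 one hydrogen each. N3 and N9 stand apart as dinitrogen, `N#N`, joined by a triple bond. Measured from the separated molecules, the two barriers share one level, B3LYP-D3(BJ)/def2-SVP, which also gave geometries and harmonic frequencies; each gas counts as ideal, 1 atm, 298.15 K; in this class two molecules meet at the saddle point. To the electronic barrier are added the changes in zero-point energy and thermal enthalpy and the entropy term, which is minus the temperature times the change in entropy. For this step the calculation gives 11.2 kcal/mol in electronic energy and 25.4 kcal/mol in free energy: its correction is +14.2 kcal/mol. The entropy term alone comes to +14.1 kcal/mol: at the saddle point two molecules move as one unit, and free motion has turned into vibration. Four in five of 296 counted steps of the class show a correction from +12.9 kcal/mol to +15.4 kcal/mol, median +14.1 kcal/mol; this step's correction lies inside that range. A margin of 1.3 kcal/mol around the electronic barrier plus 14.1 kcal/mol took in at least four in five of these steps: keep it for a further step. Tried on this step: 11.2 kcal/mol and 14.1 kcal/mol add up to 25.3 kcal/mol; the calculation gives 25.4 kcal/mol: 0.1 kcal/mol off, inside the margin. On the same geometries the more reliable ωB97M-V/def2-TZVP gives this step an electronic barrier of 19.8 kcal/mol.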